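`C[C:8]#[N+:9][O-:3].CC(=O)/[CH:6]=[CH:4]/N(C)C`

Two bonds have to be made, C8-C4 and O3-C6, and none is drawn as broken. The partners are `C[C:8]#[N+:9][O-:3]`, in which O3, N9 and C8 stand in a row, and `CC(=O)/[CH:6]=[CH:4]/N(C)C`, in which C4 carries the dimethylamino group and C6 carries the acetyl group. The product is `CC(=O)[C@@H:6]1[O:3][N:9]=[C:8](C)[C@H:4]1N(C)C`. Its ring has five members: O3, N9, C8, C4 and C6. The drawn structures also show what the older bonds give up. C8-N9 drops to a double bond. C4-C6 drops to a single bond. The formal charges on N9 and O3 are gone in the product.

In the calculation the reacting atoms form a ring of five atoms at the transition state, with the acetyl carbonyl group turned s-cis to the C4-C6 double bond. Three things are open. Where on the path does the transition state lie? How high is it? Do the two new bonds close together, or one after the other?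

Two conventions are needed for what comes next: bond orders are Wiberg bond orders in the IAO basis and charges are IAO charges. For the energies, unless something else is named, an energy here is an electronic energy at B3LYP-D3(BJ)/def2-SVP in the gas phase, and a barrier is counted from the complex of the two partners.

The place to look near the reactant end is the pair of gaps between the ends of the two partners, C8 facing C4 and O3 facing C6. In the computed path, 3% into the stretch of the path in which the bonds change, the electronic energy at B3LYP-D3(BJ)/def2-SVP in the gas phase stands at 16.2 kcal/mol above the complex of the two partners; C8-C4 is 2.45 Å long (bond order 0.07), O3-C6 is 2.55 Å long (0.04).

The next thing to ask is where the top of the profile stands. According to the calculation, the transition state comes at 35% of the stretch of the path in which the bonds change. The height of the saddle point comes out as a barrier of 25.4 kcal/mol in electronic energy above the complex of the two partners at B3LYP-D3(BJ)/def2-SVP in the gas phase. A single-point energy on the same geometry yields a barrier of 27.0 kcal/mol in electronic energy above the complex of the two partners at ωB97M-V/def2-TZVP//B3LYP-D3(BJ)/def2-SVP in the gas phase.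

Beyond the top, the same two contacts are worth a second look, side by side, each with its length and its bond order. There, 49% into the stretch of the path in which the bonds change, the electronic energy at B3LYP-D3(BJ)/def2-SVP in the gas phase stands at 21.9 kcal/mol above the complex of the two partners; C8-C4 is 1.84 Å long (bond order 0.63), O3-C6 is 2.19 Å long (0.38).

What remains is the question of sequence for the two ring-closing bonds, one at the carbon end of the three-atom partner and one at its oxygen end. A useful mark for each bond is the place at which its own change is at the midpoint. For the carbon-carbon bond, C8-C4 reaches half of its change at 41% of the stretch of the path in which the bonds change. For the carbon-oxygen bond, O3-C6 reaches half of its change at 58% of that stretch. As for the shape of the profile, the path has a single stage. On the sequence itself, along the path O3-C6 lags behind C8-C4.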